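Bonds to make and break, read off `C[N:3]([SiH3:5])[C:9](c1ccc(F)cc1)=[O:7]>>C/[N:3]=[C:9](\c1ccc(F)cc1)[O:7][SiH3:5]`: Si5-O7 forms and Si5-N3 breaks. The step drawn here, read from left to right, is a 1,3-shift of a silyl group from nitrogen to oxygen.

Notes on the structures, for later me. On the left stands an amide. C9 is its carbonyl carbon, with O7 double-bonded to it, N3 single-bonded to it, and an aryl ring as its third substituent. N3 carries no hydrogen: its three bonds go to C9, to a methyl group and to Si5. Si5 is the silicon of a silyl group and carries three hydrogens, and those three stay on it from one side of the arrow to the other. O7 on the left is bonded to C9 alone.

On the right stands a silyl imidate. O7 has two single bonds, one to C9 and one to Si5, and N3 has a double bond to C9 and a single bond to the methyl group. Both species are neutral as drawn, with no formal charges on any atom.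

The bookkeeping, then: one new bond, Si5-O7, and one bond lost, Si5-N3. The other two changes sit in the drawn bonds to C9. N3-C9 rises to a double bond. C9-O7 drops to a single bond. N3 and O7 are both attached to C9, so the silyl group goes from one neighbour of C9 to the other neighbour of C9.

What the reacting atoms bear: on N3 the methyl group, on C9 the aryl ring, on Si5 its three hydrogens, and on O7 nothing beyond the bonds already named. The aryl ring is a benzene ring joined to C9 through one ring carbon, with a fluorine on the ring carbon para to that junction. The methyl group stays on N3 and the aryl ring stays on C9 throughout. The right-hand structure is drawn with a defined geometry at its double bond: the methyl group on N3 and the aryl ring on C9 stand on the same side of N3-C9, with O7 across from the methyl group. The four atoms in play are Si5, N3, C9 and O7.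

Energies are electronic, at B3LYP-D3(BJ)/def2-SVP in the gas phase, counted from the minimum at the reactant end of the path; how far a bond has come means the share made of its change in Wiberg bond order between the path's two ends. 11.5 kcal/mol is the barrier, +4.7 kcal/mol the reaction energy. The saddle point has Si5-O7 at 1.92 Å (bond order 0.46) and Si5-N3 at 2.01 Å (bond order 0.47). The 90 steps of its class, computed alike, have a median of 50% for how far the two forming and breaking bonds have come at the saddle point, and eight of ten lie between 47% and 55%; here it is 53% on the mean: this step lies inside that span. These steps split at their median reaction energy, +4.7 kcal/mol: the less uphill half has its saddle points at a median of 49%, the other half at 52%: in this class the bonds have come less far at the saddle points of the less uphill steps; this step is of the less uphill half. Beside two other classes computed alike, from the most downhill on, each with its median reaction energy and the median of how far the bonds have come at its saddle points: 249 steps of the kind a 1,3-dipolar cycloaddition of a diazo compound to an alkyne: -44.3 kcal/mol, 26%; 39 steps of the kind a 1,4-shift of a hydrogen from the syn alkyl group of a carbonyl oxide to its end oxygen: -17.0 kcal/mol, 43%; this step's own class, 90 steps: +4.7 kcal/mol, 50%. In this step's class the bonds have come within 5 points of the class's median in eight of ten or more of the steps: so much to allow for on a next step of the class; less far the less uphill that next step is.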